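Trust nothing yet beyond the drawing: `Clc1cccc(C2([S@@H+:7][SiH2-:3])CC2)c1>>Clc1cccc(C2([S:7][SiH3:3])CC2)c1`. S7 carries a formal positive charge and is bonded to H7, to Si3 and to a ring carbon. Si3 carries a formal negative charge and two further hydrogens. That ring carbon belongs to a three-membered ring of carbon atoms and also bears a phenyl ring with chlorine at its meta position. As drawn, Si3-H7 forms and S7-H7 breaks. The Si3-S7 bond is drawn single on both sides.

As drawn, from left to right, this step is a shift of a hydrogen from sulfur to silicon in the Lewis adduct of a silylene with a single thiol molecule, the second half of the insertion into the S-H bond, computed in the gas phase.

What has to be known before anyone speaks of a height? How long are the two changing bonds at the saddle point, and where does that point lie between the two ends of the path? The optimised saddle point, with a single imaginary frequency of 789i cm-1, has lengths of 1.67 Å for Si3-H7 and 1.61 Å for S7-H7 at the transition state. For scale, the ends of the path have S7-H7 at 1.35 Å at the reactant end of the path and Si3-H7 at 1.49 Å at the product end of the path.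

Lengths of two different bonds leave a further question open: how far has each one come? By bond order is meant the Wiberg bond order in the IAO basis, by charge the IAO charge, at B3LYP-D3(BJ)/def2-SVP. On that measure the saddle point has an Si3-H7 bond order of 0.52 at the transition state and an S7-H7 bond order of 0.45. Si3-H7 has made 56% of its change in bond order, and S7-H7 has made 56% of its change in bond order. At the transition state, Si3-H7 and S7-H7 are about equally far along. And the bond between the two heavy atoms? The same structure holds an Si3-S7 bond order of 0.74 at the transition state. As for the position, the saddle point is central, and the path runs in one stage.

How do the formal charges of the drawing compare with computed ones, and what becomes of them on the way? For silicon the calculation has -0.08 e on Si3 at the reactant end of the path and 0.17 e on Si3 at the transition state. For sulfur it has 0.23 e on S7 at the reactant end of the path and -0.01 e on S7 at the transition state. The migrating hydrogen carries 0.09 e on H7 at the reactant end of the path and 0.05 e on H7 at the transition state.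

Only now the height, and a sceptic wants the convention named. The level is ωB97M-V/def2-TZVP//B3LYP-D3(BJ)/def2-SVP in the gas phase, the energies are given in enthalpy and a barrier is counted from the reactant at its lowest located minimum, unless something else is named. How much of the barrier depends on the method chosen? Level after level on the same structures (the saddle point and the minima on both sides, from B3LYP-D3(BJ)/def2-SVP), the barrier in enthalpy above the reactant at its lowest located minimum in the gas phase reads 12.7 kcal/mol at B3LYP-D3(BJ)/def2-SVP, 14.8 kcal/mol at B3LYP-D3(BJ)/6-31G(d), 14.2 kcal/mol at B3LYP-D3(BJ)/def2-TZVP, 16.0 kcal/mol at M06-2X/def2-TZVP and 17.2 kcal/mol at ωB97M-V/def2-TZVP. Does a surrounding continuum alter the picture? The barrier, counted from the reactant at its lowest located minimum, rises by 3.4 kcal/mol on the way from the gas phase into the SMD (solvation model based on density) continuum model of acetonitrile, at B3LYP-D3(BJ)/def2-SVP, in electronic energy. And where does the step end? The calculation arrives at a reaction energy of -45.0 kcal/mol between the reactant and the product, each at its lowest located minimum, in enthalpy at ωB97M-V/def2-TZVP//B3LYP-D3(BJ)/def2-SVP in the gas phase.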